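`N#CC[C:3](CC#N)=[S+:7][O-:2].c1coc([C:6]#[CH:5])n1`

How high is the barrier of this step, and what does that figure depend on? C3 carries two cyanomethyl groups and is double-bonded to S7, which bears the positive charge and is joined to O2 with the negative charge. In the alkyne, C6 carries the oxazolyl group and C5 is the terminal carbon with its hydrogen. The step as drawn is `N#CC[C:3](CC#N)=[S+:7][O-:2].c1coc([C:6]#[CH:5])n1>>N#CC[C:3]1(CC#N)[S:7][O:2][C:6](c2ncco2)=[CH:5]1`. As drawn, from left to right, this step is a 1,3-dipolar cycloaddition of a sulfine (a thiocarbonyl oxide) to an alkyne. The new bonds C3-C5 and O2-C6 close a ring of five atoms. C3-S7 drops to a single bond, and C5-C6 is a double bond in the product.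

The forecaster reasoned that the two cyanomethyl groups would lower the frontier orbitals of the sulfine and make C3 a fair electrophile. It thought that C3 would pay a price on the way to a quaternary centre. The forecaster expected the alkyne to be a reluctant partner because its pi orbitals would be held tightly. The sulfur should make the dipole soft and polarizable, and the forecaster expected that to ease the barrier. The forecaster reasoned that two sigma bonds would be gained for the alkyne pi bond and the weak carbon-sulfur pi component. It expected a clearly downhill step, and it thought that conjugation of the new double bond with the oxazolyl group would add a little. The ring and the quaternary centre should take back some of that gain.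

For the figures that come now, barriers are counted from the separated molecules; unless something else is named they are given in electronic energy, in the gas phase, at ωB97M-V/def2-TZVP//B3LYP-D3(BJ)/def2-SVP. The calculation finds a barrier in electronic energy above the separated molecules at ωB97M-V/def2-TZVP//B3LYP-D3(BJ)/def2-SVP in the gas phase that comes to 21.2 kcal/mol. The blind forecast of 18.5 kcal/mol for the barrier in electronic energy above the separated molecules at ωB97M-V/def2-TZVP//B3LYP-D3(BJ)/def2-SVP in the gas phase was 2.7 kcal/mol too low.

The second starting point is the complex, with a barrier in electronic energy above the complex of the two partners at ωB97M-V/def2-TZVP//B3LYP-D3(BJ)/def2-SVP in the gas phase that comes to 28.9 kcal/mol.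

Turning to the level of theory, the barrier in electronic energy above the separated molecules in the gas phase, always with the saddle point and the minima on both sides as optimised at B3LYP-D3(BJ)/def2-SVP, comes to 9.9 kcal/mol at B3LYP-D3(BJ)/def2-SVP, 8.8 kcal/mol at B3LYP-D3(BJ)/6-31G(d), 14.5 kcal/mol at M06-2X/6-31G(d), 21.1 kcal/mol at M06-2X/def2-TZVP and 21.2 kcal/mol at ωB97M-V/def2-TZVP. Each shift starts from the level of the geometry. Going from B3LYP-D3(BJ)/def2-SVP to B3LYP-D3(BJ)/6-31G(d)//B3LYP-D3(BJ)/def2-SVP, in electronic energy in the gas phase, lowers the barrier, counted from the separated molecules, by 1.1 kcal/mol. In the same way, going from B3LYP-D3(BJ)/def2-SVP to M06-2X/6-31G(d)//B3LYP-D3(BJ)/def2-SVP, in electronic energy in the gas phase, raises the barrier, counted from the separated molecules, by 4.6 kcal/mol, and going from B3LYP-D3(BJ)/def2-SVP to M06-2X/def2-TZVP//B3LYP-D3(BJ)/def2-SVP, in electronic energy in the gas phase, raises the barrier, counted from the separated molecules, by 11.2 kcal/mol.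

The media come last. Going from the gas phase to a conductor-like polarizable continuum model of acetonitrile at B3LYP-D3(BJ)/def2-SVP, in electronic energy, raises the barrier, counted from the separated molecules, by 2.3 kcal/mol, and going from the gas phase to the SMD (solvation model based on density) continuum model of acetonitrile at B3LYP-D3(BJ)/def2-SVP, in electronic energy, raises the barrier, counted from the separated molecules, by 1.7 kcal/mol. Likewise, going from the gas phase to a conductor-like polarizable continuum model of toluene at B3LYP-D3(BJ)/def2-SVP, in electronic energy, raises the barrier, counted from the separated molecules, by 1.3 kcal/mol, and going from the gas phase to the SMD (solvation model based on density) continuum model of toluene at B3LYP-D3(BJ)/def2-SVP, in electronic energy, raises the barrier, counted from the separated molecules, by 1.4 kcal/mol.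

What remains is where the step leads. The step shows a reaction energy in electronic energy between the minima at the two ends of the path at ωB97M-V/def2-TZVP//B3LYP-D3(BJ)/def2-SVP in the gas phase that comes to -48.2 kcal/mol. It also carries a reaction energy in electronic energy between the minima at the two ends of the path at B3LYP-D3(BJ)/def2-SVP in the gas phase that comes to -55.6 kcal/mol. The calculation adds a reaction energy in electronic energy between the separate, relaxed molecules of the two sides at ωB97M-V/def2-TZVP//B3LYP-D3(BJ)/def2-SVP in the gas phase that comes to -56.3 kcal/mol. On the energy of the whole step, the blind forecast of -31.0 kcal/mol for the reaction energy in electronic energy between the separate, relaxed molecules of the two sides at ωB97M-V/def2-TZVP//B3LYP-D3(BJ)/def2-SVP in the gas phase was 25.3 kcal/mol too high.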